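Cyclopropanol carries a hydroxyl group and one hydrogen on the same ring carbon, and a methylene group stands on either side of that carbon in the three-membered ring: `C1C[CH:1]1[OH:7]>>[H][H].C1C[C:1]1=[O:7]`. This step is classed by the bonds that change in it: a hydrogen-hydrogen bond forms, a carbon-hydrogen bond breaks, a hydrogen-oxygen bond breaks and a carbon-oxygen single bond becomes a double bond; the other members are steps that start from one molecule, taken from two public data sets and computed anew, that share this pattern. The class takes in which changing bonds share an atom and leaves out all else in a structure; in size the members go up to 9 non-hydrogen atoms. The reactant is a neutral secondary alcohol with a saturated ring of three carbons. C1 is the ring carbon that bears the oxygen: its four bonds go to O7, to H1 and to the two methylene carbons. O7 is bonded to C1 and to H7. The two hydrogens that react sit on adjacent atoms, H7 on oxygen and H1 on carbon, with the O7-C1 bond between them. The drawn reaction starts from this one molecule, and both hydrogens leave it as one new molecule. C1-H1 breaks, O7-H7 breaks, and H7-H1 forms in the same step. At the saddle point the reacting atoms C1, O7, H7 and H1 form a ring of four atoms. New in the products are dihydrogen, built from H7 and H1, and the ketone cyclopropanone, in which O7-C1 rises to a double bond; C1 now bears no hydrogen, and O7 is bonded to C1 alone. Electronic energies in the gas phase, barriers from the minimum at the reactant end of the path; both levels on geometries from B3LYP-D3(BJ)/def2-SVP. This step's barrier reads 99.4 kcal/mol at M06-2X/def2-TZVP and 97.4 kcal/mol at ωB97M-V/def2-TZVP, a move by -2.0 kcal/mol. Its class, 106 steps computed alike, has a median of -1.8 kcal/mol for that change, with eight of ten from -2.7 kcal/mol to -1.4 kcal/mol: this step lies inside that span. The barrier at ωB97M-V/def2-TZVP of a next step computed alike is estimated by its barrier at M06-2X/def2-TZVP with the class's median added, give or take 0.9 kcal/mol: in the class itself that held for eight of ten or more of the steps. With nothing added this step's barriers at M06-2X/def2-TZVP and at ωB97M-V/def2-TZVP lie 2.0 kcal/mol apart; the class's median added gives a sum of 97.6 kcal/mol, 0.2 kcal/mol away: within the allowance. This step is itself among the 106 steps counted.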